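The question: how does `COC(=O)[C:1]#[N+:9][S-:3]` add to `C[C:2]#[C:8]C` to give `COC(=O)c1nsc(C)c1C`, and what does the path of this step look like?

Two bonds have to be made, C1-C2 and S3-C8, and no drawn connection has to be broken. With the atoms labelled, the reaction is `COC(=O)[C:1]#[N+:9][S-:3].C[C:2]#[C:8]C>>COC(=O)[c:1]1[n:9][s:3][c:8](C)[c:2]1C`. In `COC(=O)[C:1]#[N+:9][S-:3]` the chain runs from C1 through N9 to S3. C1 carries the ester group and is triple-bonded to N9, N9 carries the formal positive charge and S3 the formal negative charge. In `C[C:2]#[C:8]C` C2 and C8 share a triple bond, and each of them carries a methyl group. The product has a five-membered ring, and the formal charges are gone. Reading round that ring from C1 gives N9, S3, C8 and C2, with the ester group still on C1 and the methyl groups still on C8 and C2. C1 therefore ends up bonded to C2, and S3 to C8. C1-N9 and C2-C8 stay as connections, drawn as triple bonds in the reactants and as ring bonds in the product.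

Bond orders are Wiberg bond orders in the IAO basis.

Three things are open. Where on the path does the transition state lie, and how high is it? At what point of the path is each new bond at the middle of its change? How many stages does the path have?

The level is B3LYP-D3(BJ)/def2-SVP in the gas phase and the energies are given in electronic energy, unless something else is named; a barrier is counted from the complex of the two partners. The atoms to watch are the two pairs that have to join, C1 with C2 and S3 with C8. In the calculation, at 3% of the stretch of the path in which the bonds change the electronic energy at B3LYP-D3(BJ)/def2-SVP in the gas phase is 14.8 kcal/mol above the complex of the two partners, with C1-C2 at 2.58 Å (bond order 0.08), S3-C8 at 3.01 Å (0.07).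

The next place to look at is the top of the climb. The transition state lies at 20% of the stretch of the path in which the bonds change, and judged by how far the bond changes have come, the transition state is early. The saddle point presents a barrier in electronic energy above the complex of the two partners at B3LYP-D3(BJ)/def2-SVP in the gas phase that comes to 18.1 kcal/mol. Beside it stands a barrier in electronic energy above the complex of the two partners at ωB97M-V/def2-TZVP//B3LYP-D3(BJ)/def2-SVP in the gas phase that comes to 20.1 kcal/mol.

Now the two new bonds. C1-C2 is half changed at 40% of the stretch of the path in which the bonds change, and S3-C8 is half changed at 48% of that stretch.

The count of stages comes next: the path has a single stage.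

What remains to look at is the ring of the product, through the same two pairs of atoms. Past the saddle point, at 76% of the stretch of the path in which the bonds change the electronic energy at B3LYP-D3(BJ)/def2-SVP in the gas phase is 38.0 kcal/mol below the complex of the two partners, with C1-C2 at 1.53 Å (bond order 1.06), S3-C8 at 2.20 Å (0.90).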